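The forecaster thought at once of symmetry on seeing `[CH2:1]=[CH:3][CH2:7][CH2:6][CH:2]=[CH2:8]` go to `[CH2:1]([CH:3]=[CH2:7])[CH2:8][CH:2]=[CH2:6]`. Let us put both on the whiteboard and read them for ourselves. The plain structure on either side is `C=CCCC=C`, a chain of six carbons with a double bond at each end. In the labelled drawing the middle bond C7-C6 breaks. Between the two chain ends the bond C1-C8 forms. C1-C3 drops to a single bond and so does C2-C8. C3-C7 rises to a double bond and so does C6-C2. The six reacting carbons make a ring at the transition state, and its shape is a chair.

Now the reasoning from the drawings alone. The forecaster reasoned that reactant and product are one and the same molecule, so the saddle point should be symmetric. It reasoned that the forming bond and the breaking bond would then be equivalent and should have identical lengths there. The forecaster argued that the reacting atoms carry no substituents, so nothing would pull the geometry toward long partial bonds or toward short ones. Both partial bonds were therefore expected to lie between a full single bond and a nonbonded contact. On the barrier, the forecaster pictured one carbon-carbon single bond being given up while the new one would still be incomplete, with cyclic delocalization expected to pay back some of the cost. It reasoned that a degenerate path should put the transition state midway between the two ends, that is, central.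

We turn to what the calculation gives, geometry before energy. The bond that is to go starts with a C7-C6 distance of 1.54 Å at the reactant end of the path, and the bond that is made ends with a C1-C8 distance of 1.54 Å at the product end of the path. At the saddle point the calculation finds lengths of 2.07 Å for C1-C8 and 2.07 Å for C7-C6 at the transition state. How much bonding sits in these contacts? A word on terms: by bond order is meant the Wiberg bond order in the IAO basis, by charge the IAO charge, at B3LYP-D3(BJ)/def2-SVP. The calculation gives a bond order of 0.48 for C1-C8 at the transition state and a bond order of 0.48 for C7-C6. Around the rest of the ring we find a bond order of 1.44 for C3-C7 and a bond order of 1.44 for C1-C3. Expressed as progress, on average the two forming and breaking bonds stand at 50% of their change in bond order. The calculation also gives a synchronicity of 0.98 at the transition state, and the path runs in one stage. The charges on the four bond-making and bond-breaking carbons are worth a glance too: the calculation has C1 with a charge of -0.30 e at the reactant end of the path and C7 with a charge of -0.23 e, and then C1 with a charge of -0.25 e at the transition state and C7 with a charge of -0.25 e.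

Only now do we need an energy, and a convention for it: barriers are counted from the minimum at the reactant end of the path; unless something else is named they are given in electronic energy, in the gas phase, at M06-2X/def2-SVP//B3LYP-D3(BJ)/def2-SVP. Between the ends of the path the calculation gives a reaction energy of 0.0 kcal/mol in electronic energy between the minima at the two ends of the path at M06-2X/def2-SVP//B3LYP-D3(BJ)/def2-SVP in the gas phase. For the climb to the chair it gives a barrier of 35.8 kcal/mol in electronic energy above the minimum at the reactant end of the path at M06-2X/def2-SVP//B3LYP-D3(BJ)/def2-SVP in the gas phase.

That leaves us to go through the guesses one by one. On the bond being made, the blind forecast of 1.98 Å for C1-C8 at the transition state came out 0.09 Å too short, which counts as a hit. On the bond being given up, the forecast of 1.98 Å for C7-C6 came out 0.09 Å too short, which counts as a hit. On where the saddle point lies along the path, the blind forecast that the transition state would be central holds: the transition state is central. On the height of the climb, the blind forecast of 33.0 kcal/mol for the barrier in electronic energy above the minimum at the reactant end of the path at M06-2X/def2-SVP//B3LYP-D3(BJ)/def2-SVP in the gas phase came out 2.8 kcal/mol too low.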